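`O=[C:6]1[CH2:1][C@:3](c2ccccc2)(c2ccccc2Cl)[O:4]1`

Two aryl groups sit on C3 in `O=[C:6]1[CH2:1][C@:3](c2ccccc2)(c2ccccc2Cl)[O:4]1>>O=[C:6]=[O:4].Clc1ccccc1[C:3](c1ccccc1)=[CH2:1]`: a plain phenyl ring and a phenyl ring that carries chlorine on the carbon ortho to its point of attachment. The step drawn here, read from left to right, is a loss of carbon dioxide from a beta-lactone ([2+2] cycloreversion to an alkene). In the reactant `O=[C:6]1[CH2:1][C@:3](c2ccccc2)(c2ccccc2Cl)[O:4]1`, the four-membered ring runs through C6, C1, C3 and O4 and closes on C6. C6 is the carbonyl carbon of the ring: it bears an exocyclic oxygen by a double bond and is singly bonded to the methylene carbon C1 and to the ring oxygen O4. C1 carries two hydrogens and stands between C6 and C3, with no other substituent. C3 is a quaternary carbon, and its four single bonds go to C1, to O4 and to the two aryl groups. These four partners all differ, and C3 is the one stereocentre of the molecule, drawn with a defined configuration. O4 links C3 to C6 and bears nothing else. Both aryl groups hang on the ring through C3 alone, and the chlorine stands three bonds from C3. No atom carries a formal charge on either side of the reaction. Two ring bonds break in this step, C1-C6 and C3-O4, and these two share no atom. The other two ring bonds stay, and C1-C3 and O4-C6 each rise to a double bond. The ring is gone in the products: C6 bears two doubly bonded oxygens in `O=C=O`, and in `[CH2:1]=[C:3](c1ccccc1)c1ccccc1Cl` C3 bears the two aryl groups and a double bond to C1, which keeps its two hydrogens as a methylene end. Both barriers count from the reactant at its lowest located minimum, at B3LYP-D3(BJ)/def2-SVP in the gas phase, with geometries and harmonic frequencies of that level; in this class one molecule passes through the saddle point. The energy that vibrations keep at absolute zero, the zero-point energy, differs between starting point and saddle point: that difference is added. A correction of -2.2 kcal/mol leads from 30.9 kcal/mol in electronic energy to 28.7 kcal/mol with zero-point energy. Four in five of 170 counted reactions of the class show a correction from -2.8 kcal/mol to -2.0 kcal/mol, median -2.4 kcal/mol. For a further reaction of the class: its electronic barrier less 2.4 kcal/mol, margin 0.4 kcal/mol: enough in at least four of five counted reactions. Here: 30.9 kcal/mol less 2.4 kcal/mol leaves 28.5 kcal/mol, against 28.7 kcal/mol computed: 0.2 kcal/mol apart, inside the margin. With the geometries unchanged, a better level, ωB97M-V/def2-TZVP, gives this step an electronic barrier of 38.3 kcal/mol.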